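Which bonds have to be made and broken in this step, `C[N+:3](C)([CH2:4][CH3:6])[CH-:8][c:1]1ccc(Cl)cc1>>[CH2:6]=[CH2:4].C[N:3](C)[CH2:8][c:1]1ccc(Cl)cc1`?

The bond H6-C8 has to form, and the bonds H6-C6 and C4-N3 have to break. The step drawn here, read from left to right, is an alpha',beta elimination of a free ammonium ylide over five centres, the ylide carbon taking the beta hydrogen, giving an alkene and a tertiary amine.

Start with the reactant, `[CH3:6][CH2:4][N+:3](C)(C)[CH-:8][c:1]1ccc(Cl)cc1`. Its nitrogen N3 carries a positive formal charge and four carbon substituents: two methyl groups, an ethyl group and C8. The ethyl group is bound to N3 through C4, and its outer carbon C6 carries H6 among its three hydrogens. C8 carries a negative formal charge and a single hydrogen, and it is bound to C1 of a benzene ring with a chlorine para to C1. C6-C4 rises to a double bond, and these two carbons leave as ethene, `[CH2:6]=[CH2:4]`. The other product is `C[N:3](C)[CH2:8][c:1]1ccc(Cl)cc1`, in which N3 is neutral and bears three carbons, and C8 is neutral with two hydrogens, one of them the former H6.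

The barriers told here are electronic energies, all at B3LYP-D3(BJ)/def2-SVP; every barrier is taken from the reactant at its lowest located minimum; a solvent model enters by single points alone, on the geometries optimised in the gas phase. From the gas phase to a conductor-like polarizable continuum model of acetonitrile this step's barrier goes from 8.8 kcal/mol to 16.7 kcal/mol; that makes a shift of +7.9 kcal/mol. Across the 35 steps counted in this class, the shifts centre on a median of +6.3 kcal/mol, with eight of ten inside +4.5 kcal/mol to +7.9 kcal/mol; this step, itself counted, lies at the upper edge of that span. Should a further step of the class come up, add 6.3 kcal/mol to its barrier in the gas phase to estimate the one in the conductor-like model of acetonitrile, the margin being 1.8 kcal/mol (so far does the span reach from its median); the margin tells how well the one medium's barrier can stand in for the other's, nothing on the continuum model's accuracy. On the present step 8.8 kcal/mol plus 6.3 kcal/mol comes out at 15.1 kcal/mol; the calculation in the conductor-like model of acetonitrile gives 16.7 kcal/mol, a distance of 1.6 kcal/mol, inside the margin; with nothing added the gap would be 7.9 kcal/mol. B3LYP-D3(BJ)/def2-SVP puts this step's gas-phase barrier too low: on the same geometries ωB97M-V/def2-TZVP gives 18.7 kcal/mol.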